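Look first at what the forecaster had. It could see the structures, the list of bonds that change, the level and the medium. Every number of the calculation stayed hidden from it. You can start from the same drawing: `CS[Si:4]C.C[SiH3:1]>>CS[Si@H:4](C)[SiH2:1]C`. As drawn, from left to right, this step is an insertion of a silylene into the Si-H bond of a hydrosilane. Partner A is `C[Si:4]SC`, which bears Si4, and partner B is `C[SiH3:1]`, which bears Si1 and H1.

What can you read off directly? On the left, Si4 carries two groups, a methyl group and a methylthio group. Si1 carries a methyl group and three hydrogens, and one of those hydrogens is H1. On the right, Si4 carries four substituents: its two groups, Si1 and the former H1. Reading across, Si4-Si1 forms, Si4-H1 forms and Si1-H1 breaks.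

What would you make of that with no computer at hand? The forecaster pictured the reaction in two phases. The filled Si1-H1 bond should donate into the empty p orbital on Si4 in the first phase. The lone pair on Si4 should swing toward Si1 in the second, while H1 should complete its transfer. The forecaster concluded that the transition state should come early, closer to the complex than to the product. H1 should bridge both silicon atoms there. Si1-H1 should be stretched only modestly, and Si4-H1 should still be fairly long.

And the barrier? The forecaster argued that the sulfur lone pairs would push density into the empty p orbital and make Si4 less electrophilic. The methyl group on Si1 would make the electrons of Si1-H1 easier to donate. The forecaster inferred a barrier height from these two effects.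

Now to the calculation. The saddle point carries a single imaginary frequency of 320i cm-1, and the path runs in one stage. Of the stretching of the three forming and breaking bonds in the imaginary mode, Si1-H1 makes up 69%.

Where does H1 stand at that point? Take the bond it leaves: the calculation has Si1-H1 measuring 1.51 Å at the reactant end of the path and Si1-H1 measuring 1.74 Å at the transition state. The forecast of 1.62 Å for Si1-H1 was 0.12 Å too short. Turn to the hydrogen's new bond, where the path offers Si4-H1 measuring 1.49 Å at the product end of the path and Si4-H1 measuring 1.68 Å at the transition state. The forecast of 1.78 Å for Si4-H1 was 0.10 Å too long, which counts as a hit. Si1-H1 at the transition state, 1.74 Å, is longer than Si4-H1, 1.68 Å. And the bond between the two silicon atoms? The optimised structure has Si4-Si1 measuring 2.35 Å at the product end of the path and Si4-Si1 measuring 2.42 Å at the transition state.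

What does it cost to reach this geometry? Part of the answer lies in the distortion of the two partners. Unless something else is named, an energy here is an electronic energy at ωB97M-V/def2-TZVP on geometries from B3LYP-D3(BJ)/def2-SVP in the gas phase, and a barrier is counted from the complex of the two partners. The electronic distortion energy of partner B at B3LYP-D3(BJ)/def2-SVP in the gas phase, 19.7 kcal/mol, is larger than that of partner A, 12.3 kcal/mol. The 12.3 kcal/mol of electronic energy to distort partner A, the 19.7 kcal/mol of electronic energy to distort partner B and the electronic interaction energy of -24.3 kcal/mol between them add up to the barrier of 7.7 kcal/mol in electronic energy above the separated molecules at B3LYP-D3(BJ)/def2-SVP in the gas phase. For the step itself, the calculation puts the climb at a barrier of 11.0 kcal/mol in electronic energy above the complex of the two partners at ωB97M-V/def2-TZVP//B3LYP-D3(BJ)/def2-SVP in the gas phase. The blind forecast of 12.0 kcal/mol for the barrier in electronic energy above the complex of the two partners at ωB97M-V/def2-TZVP//B3LYP-D3(BJ)/def2-SVP in the gas phase was 1.0 kcal/mol too high, which counts as a hit. The whole step comes with a reaction energy of -32.3 kcal/mol in electronic energy between the minima at the two ends of the path at ωB97M-V/def2-TZVP//B3LYP-D3(BJ)/def2-SVP in the gas phase.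

One question remains: how far along is the transition state? You need two definitions for that. The charges are IAO charges and the bond orders are of Wiberg's kind, in the IAO basis, at B3LYP-D3(BJ)/def2-SVP. How much charge has crossed between the partners? Partner A has taken up 0.12 e of charge at the transition state, and partner B has given up 0.12 e of charge at the transition state. And the bonds? The saddle point shows an Si4-Si1 bond order of 0.61 at the transition state, an Si4-H1 bond order of 0.58 and an Si1-H1 bond order of 0.37. Set those against the two ends of the path. Si4-Si1 stands at 63% of its change in bond order, Si4-H1 stands at 59% of its change in bond order and Si1-H1 stands at 57% of its change in bond order. At the transition state, Si4-H1 and Si1-H1 are about equally far along. On average the three forming and breaking bonds stand at 59% of their change in bond order at the transition state. The blind forecast that the transition state would be early does not hold: the transition state is central.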